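`C=CC[N+:4](=[CH2:2])[O-:9].C=CC[CH:1]=[CH2:8]`

Two bonds have to be made: C2-C1 forms and O9-C8 forms. In `C=CC[N+:4](=[CH2:2])[O-:9]` the methylene carbon C2 is doubly bonded to N4, which carries a formal positive charge, an allyl group and the negatively charged O9. In `C=CC[CH:1]=[CH2:8]` the reacting alkene is C1-C8, where C1 holds the allyl chain and C8 is the terminal methylene carbon. As the new bonds close, C2-N4 drops to a single bond and C1-C8 drops to a single bond. The formal charges on N4 and O9 vanish in the product. The product `C=CC[N:4]1[CH2:2][C@H:1](CC=C)[CH2:8][O:9]1` contains a ring of five members built from N4, C2, C1, C8 and O9, with the allyl chain on C1 next to C2 and the oxygen joined to the unsubstituted carbon C8. C1 becomes a stereocentre. The two remaining vinyl groups, one in each partner, take no part in the step.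

At the saddle point the reacting atoms form a ring of five atoms, and the approach is endo. This saddle point and the minima on both sides of it were optimised at B3LYP-D3(BJ)/def2-SVP in the gas phase. The other levels were applied as single points on these structures. Two questions are open. How high is the barrier of this cycloaddition at the level of the geometries? And what does each of the other levels give for the same saddle point?

An energy needs its convention: what follows is electronic energy at B3LYP-D3(BJ)/def2-SVP in the gas phase wherever nothing else is named, with each barrier counted from the separated molecules. For the climb to the saddle point the calculation finds an 8.1 kcal/mol barrier in electronic energy above the separated molecules at B3LYP-D3(BJ)/def2-SVP in the gas phase. With the same functional name and the other basis set, the single points yield a 7.6 kcal/mol barrier in electronic energy above the separated molecules at B3LYP-D3(BJ)/6-31G(d)//B3LYP-D3(BJ)/def2-SVP in the gas phase. The next level in the series returns a 9.6 kcal/mol barrier in electronic energy above the separated molecules at M06-2X/6-31G(d)//B3LYP-D3(BJ)/def2-SVP in the gas phase. The fourth level has a 6.7 kcal/mol barrier in electronic energy above the separated molecules at PBE0-D3(BJ)/def2-SVP//B3LYP-D3(BJ)/def2-SVP in the gas phase.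

What is released once the ring has closed? At the level of the geometries the step has a reaction energy in electronic energy between the separate, relaxed molecules of the two sides at B3LYP-D3(BJ)/def2-SVP in the gas phase that comes to -31.4 kcal/mol. The second level puts beside it a reaction energy in electronic energy between the separate, relaxed molecules of the two sides at B3LYP-D3(BJ)/6-31G(d)//B3LYP-D3(BJ)/def2-SVP in the gas phase that comes to -33.8 kcal/mol. Then comes a reaction energy in electronic energy between the separate, relaxed molecules of the two sides at M06-2X/6-31G(d)//B3LYP-D3(BJ)/def2-SVP in the gas phase that comes to -41.8 kcal/mol. The series ends with a reaction energy in electronic energy between the separate, relaxed molecules of the two sides at PBE0-D3(BJ)/def2-SVP//B3LYP-D3(BJ)/def2-SVP in the gas phase that comes to -38.9 kcal/mol.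

The shifts of the barrier come in the same order of levels. Set against B3LYP-D3(BJ)/def2-SVP, B3LYP-D3(BJ)/6-31G(d)//B3LYP-D3(BJ)/def2-SVP moves the barrier, counted from the separated molecules, by 0.6 kcal/mol, which counts as about the same, both in electronic energy in the gas phase. Set against B3LYP-D3(BJ)/def2-SVP, M06-2X/6-31G(d)//B3LYP-D3(BJ)/def2-SVP raises the barrier, counted from the separated molecules, by 1.5 kcal/mol, both in electronic energy in the gas phase. Set against B3LYP-D3(BJ)/def2-SVP, PBE0-D3(BJ)/def2-SVP//B3LYP-D3(BJ)/def2-SVP lowers the barrier, counted from the separated molecules, by 1.4 kcal/mol, both in electronic energy in the gas phase. Outside that comparison, ωB97M-V/def2-TZVP, which benchmarks usually find more accurate, gives this step a barrier of 14.0 kcal/mol and a reaction energy of -34.6 kcal/mol on the same geometries.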